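`COC(=O)[CH:3]=[N+:2]=[N-:6].CO[C:1]#[CH:8]`

Five atoms make up the ring in which the bonds change: C3, N2 and N6 come from `COC(=O)[CH:3]=[N+:2]=[N-:6]`, and C1 and C8 come from `CO[C:1]#[CH:8]`. In the diazo compound, C3 bears a hydrogen and the ester group, N2 carries the formal plus charge and N6 the formal minus charge. In the alkyne, C1 bears the methoxy group, C8 bears a hydrogen, and the two carbons are joined by a triple bond. The reaction as drawn is `COC(=O)[CH:3]=[N+:2]=[N-:6].CO[C:1]#[CH:8]>>COC(=O)[C@H:3]1[N:2]=[N:6][C:1](OC)=[CH:8]1`.

The step drawn here, read from left to right, is a 1,3-dipolar cycloaddition of a diazo compound to an alkyne.

The drawing tells which bonds are at stake. C3 gains a bond to C8, and N6 gains a bond to C1. These two bonds that form, C3-C8 and N6-C1, close the ring. C3-N2 drops to a single bond. C8-C1 stands as a triple bond on the left of the arrow and as a double bond in the ring. On the right the formal charges on N2 and N6 are gone, and the two nitrogens are joined by a double bond. C3 now carries four single bonds, among them those to the ester group and its hydrogen, and C1 keeps the methoxy group.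

What the drawing leaves open is how the energy and these bonds run along the path. The level here is B3LYP-D3(BJ)/def2-SVP in the gas phase and the kind of energy electronic energy, save where another is named; a barrier is measured from the complex of the two partners. By bond order is meant the Wiberg bond order in the IAO basis. Along the path the bonds change in one stage.

Take the atom pairs C3 and C8, N6 and C1. How far apart do they stand on the climb, and with what bond orders? 24% into the stretch of the path in which the bonds change, the electronic energy at B3LYP-D3(BJ)/def2-SVP in the gas phase stands at 22.0 kcal/mol above the complex of the two partners; C3-C8 is 2.35 Å long (bond order 0.20), N6-C1 is 2.31 Å long (0.19).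

The saddle point is the next place to look, with the same four atoms in view. Where does the transition state lie? The transition state comes at 30% of the stretch of the path in which the bonds change. The two forming bonds have made 26% of their change in bond order at the transition state, on average: by that measure (under 40% early, over 60% late) it is early; where it lies on the way, in per cent of the stretch, is another measure.

How high is the barrier? The calculation gives a barrier of 22.7 kcal/mol in electronic energy above the complex of the two partners at B3LYP-D3(BJ)/def2-SVP in the gas phase, and beside it stands a barrier of 23.7 kcal/mol in electronic energy above the complex of the two partners at ωB97M-V/def2-TZVP//B3LYP-D3(BJ)/def2-SVP in the gas phase.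

Beyond the transition state the bonds to watch are again C3-C8 and N6-C1. How long are they on the way down? 75% into the stretch of the path in which the bonds change, the electronic energy at B3LYP-D3(BJ)/def2-SVP in the gas phase stands at 13.4 kcal/mol below the complex of the two partners; C3-C8 is 1.75 Å long (bond order 0.87), N6-C1 is 1.80 Å long (0.78). From the point at 75% of that stretch the energy has 34.7 kcal/mol yet to fall to the minimum at the product end of the path. The step has a -48.1 kcal/mol reaction energy in electronic energy between the minima at the two ends of the path at B3LYP-D3(BJ)/def2-SVP in the gas phase.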